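Question: what barriers do the two orientations of the addition of `C=C[N:1]=[N+:6]=[N-:3]` to `COC(=O)O[CH:9]=[C:2](C)C` show, and what do their transition states look like?

Answer. In the azide, N1 carries the vinyl group, N6 is the central nitrogen and N3 is the bare terminal nitrogen. In the alkene, C9 carries the carbonate oxygen and one hydrogen, while C2 carries two methyl groups. Either end of the azide can bond to either end of the alkene, and that gives a fork with two paths.

The methyl-bearing carbon at substituted nitrogen path is drawn `C=C[N:1]=[N+:6]=[N-:3].COC(=O)O[CH:9]=[C:2](C)C>>C=C[N:1]1[N:6]=[N:3][C@H:9](OC(=O)OC)[C:2]1(C)C`. Here N1-C2 and N3-C9 form. The methyl-bearing carbon at terminal nitrogen path is drawn `C=C[N:1]=[N+:6]=[N-:3].COC(=O)O[CH:9]=[C:2](C)C>>C=C[N:1]1[N:6]=[N:3][C:2](C)(C)[C@H:9]1OC(=O)OC`. Here N1-C9 and N3-C2 form. Each product holds a ring of five atoms, made up of the three nitrogens and the two alkene carbons. In each, C2-C9 drops to a single bond, and so does N1-N6.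

From the structures one would expect the alkene to act as the nucleophile and the azide as the electrophile. The forecaster reasoned that C2 should be the nucleophilic carbon, because pushing electron density from it toward the azide would leave a positive charge at C9 that the oxygen lone pair should stabilise. It thought that the two methyl groups would reinforce this by raising the filled orbital of the alkene. The forecaster judged that N3 would be the electrophilic site of the azide. Bonding C2 to N3 and C9 to N1 should then give the best match of the two ends. The forecaster argued that the two methyl groups on C2 would also be better placed beside the bare N3 than beside the vinyl-bearing N1. The forecaster expected that the methyl-bearing carbon at terminal nitrogen path would have the lower barrier. The forecaster reasoned that the two arguments would point the same way and that the gap between the barriers would be clear.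

Here the level is ωB97M-V/def2-TZVP//B3LYP-D3(BJ)/def2-SVP in the gas phase, energies are told in electronic energy and a barrier is measured from the separated molecules, save where something else is named. On the ranking of the two barriers, the blind forecast that the methyl-bearing carbon at terminal nitrogen path would have the lower barrier holds: the barrier in electronic energy above the separated molecules at ωB97M-V/def2-TZVP//B3LYP-D3(BJ)/def2-SVP in the gas phase on the methyl-bearing carbon at terminal nitrogen path, 20.0 kcal/mol, is lower than that on the methyl-bearing carbon at substituted nitrogen path, 22.4 kcal/mol. The blind forecast of 4.0 kcal/mol for the gap by which the methyl-bearing carbon at terminal nitrogen path would lie below the other, both barriers taken in electronic energy above the separated molecules at ωB97M-V/def2-TZVP//B3LYP-D3(BJ)/def2-SVP in the gas phase, came out 1.6 kcal/mol too large, which counts as a hit.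

Now the saddle points, each with a ring of five reacting atoms. At the saddle point that joins N1 to C2 and N3 to C9, N1-C2 at the transition state of the methyl-bearing carbon at substituted nitrogen path, 2.20 Å, is longer than N3-C9, 2.10 Å. The rival saddle point joins N1 to C9 and N3 to C2, and there N1-C9 at the transition state of the methyl-bearing carbon at terminal nitrogen path, 2.19 Å, is longer than N3-C2, 2.09 Å. The bond orders are of Wiberg's kind, in the IAO basis, at B3LYP-D3(BJ)/def2-SVP. Across the pair, the two paths are about the same in the mean share of their change in bond order that the two forming bonds have made and the synchronicity, all at the transition state. As for the position along the path, the transition state is early in both paths.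

Setting the two paths directly side by side, the barrier in electronic energy above the separated molecules at ωB97M-V/def2-TZVP//B3LYP-D3(BJ)/def2-SVP in the gas phase of the methyl-bearing carbon at terminal nitrogen path lies 2.4 kcal/mol below that of the methyl-bearing carbon at substituted nitrogen path. The methyl-bearing carbon at terminal nitrogen path is favoured over the methyl-bearing carbon at substituted nitrogen path, of the paths computed.

The two products differ as well: the reaction energy in electronic energy between the separate, relaxed molecules of the two sides at ωB97M-V/def2-TZVP//B3LYP-D3(BJ)/def2-SVP in the gas phase on the methyl-bearing carbon at substituted nitrogen path, -31.2 kcal/mol, is higher than that on the methyl-bearing carbon at terminal nitrogen path, -37.2 kcal/mol. For the level that supplied the geometries, the barrier in electronic energy above the separated molecules at B3LYP-D3(BJ)/def2-SVP in the gas phase on the methyl-bearing carbon at terminal nitrogen path, 13.1 kcal/mol, is lower than that on the methyl-bearing carbon at substituted nitrogen path, 15.7 kcal/mol.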